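`C(C)(c1ccc(cc1)S(=O)(N1CCN([C@H]([C:5]([N:6]2[CH2:8][CH2:2][CH:3]([CH2:9][CH2:1]2)[CH3:4])=[O:7])C)CC1)=O)(C)C`

The part that moves is the saturated ring C9-C1-N6-C8-C2-C3 of this amide: `C(C)(c1ccc(cc1)S(=O)(N1CCN([C@H]([C:5]([N:6]2[CH2:8][CH2:2][CH:3]([CH2:9][CH2:1]2)[CH3:4])=[O:7])C)CC1)=O)(C)C`.

No bond forms or breaks: this is a piperidine ring moving out of its chair.

The ring nitrogen N6 is its only heteroatom, and C3, directly across from N6, is the only ring carbon with a substituent, the methyl carbon C4. C1 and C8 flank N6, C9 and C2 flank C3, and these four are plain methylene carbons. Outside the ring, N6 is bonded to the carbonyl carbon C5, which holds O7. Beyond C5 lies a carbon bearing a methyl group and a piperazine ring, whose far nitrogen carries a sulfonyl group and a benzene ring with a tert-butyl group at the opposite position. That whole arm hangs on the ring at N6 alone.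

The source of both energies and geometries is OrbMol v2, which is a neural network potential.

The drawing leaves several matters open. Which chair does the ring begin in, with C4 lying where? What form does the ring reach at the end of the step? How far does the ring pucker along the way? Does N6 stay flat or turn pyramidal as C1 and C8 move? Does the amide unit about N6-C5 stay in plane at the top of the path? What does the step cost, and what does the way back cost?

The chair is the one in which C4 on C3 is equatorial. The two minima are a chair and a twist-boat.

The potential aims to copy ωB97M-V with def2-TZVPD.

The ring's puckering amplitude goes from 0.56 Å in the chair to 0.60 Å in the transition state and to 0.77 Å in the twist-boat. Attention then turns to N6, the atom shared by the ring and the amide. The total of the bond angles around N6 reads 360° at the saddle, against about 360° in the chair and about 360° in the twist-boat. The departure from flat about N6-C5 measures about 5° at the transition state. The energies come last.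

Gas-phase electronic energy is meant, counted from the starting form.

The chair leaves over a barrier of 10.3 kcal/mol.

The path was traced from one initial conformer.

The end lies 7.5 kcal/mol above the start. The twist-boat faces a return barrier of 2.8 kcal/mol.

The step stops short of the opposite chair, which was left out.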